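`CC(=O)N(C)c1cn[c:5]([N:7]=[N+:4]=[N-:6])[n:8]c1`

N8-N6 is the one bond to be made, and no bond has to be broken outright: N6, the terminal nitrogen of the azide, joins N8, a nitrogen of the pyrimidine ring, while C5-N7 gains double-bond character and the order of N4-N6 goes down. The reactant is `CC(=O)N(C)c1cnc(N=[N+]=[N-])nc1`, and its labelled form is `CC(=O)N(C)c1cn[c:5]([N:7]=[N+:4]=[N-:6])[n:8]c1`. Its pyrimidine ring has six members, four carbons and two nitrogens. C5 lies between the two ring nitrogens, with N8 on one side and an unlabelled nitrogen on the other. C5 bears the azide through N7; the chain runs from N7 to the central N4, which carries a formal positive charge, and on to the terminal N6, which carries a formal negative charge. N8 is bonded to C5 and to a ring carbon bearing hydrogen, and neither ring nitrogen carries a group. Across the ring from C5 stands the only other substituted carbon, which bears an amide nitrogen with a methyl group and an acetyl group. The product is `CC(=O)N(C)c1cnc2nnnn2c1`, labelled `CC(=O)N(C)c1cn[c:5]2[n:7][n:4][n:6][n:8]2c1`, and it contains the same atoms as the reactant. It has two fused rings: a five-membered tetrazole ring, with four nitrogens and one carbon, shares an edge with the six-membered ring. Around the tetrazole ring the sequence is C5, N7, N4, N6, N8 and back to C5. N8 is the bridgehead nitrogen, shared by both rings, and C5 is the bridgehead carbon. The azide chain ends up as the three nitrogens N7, N4 and N6 of the new ring, and the drawn product carries no formal charges. The amide group stays on its carbon in the six-membered ring, one ring carbon away from N8, with its methyl and acetyl groups unchanged. No hydrogen moves.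

For this reaction's class there is a card, counted over 38 reactions that we computed ourselves; as drawn, each is an azide-tetrazole ring closure, and each has a path that joins its two ends; all of them start from a 2-azidopyrimidine with a group at position 5. A barrier counts from the minimum at the reactant end of the path; all energies are electronic, at ωB97M-V/def2-TZVP//B3LYP-D3(BJ)/def2-SVP in the gas phase. Eight of ten barriers of the card lie between 23.9 kcal/mol and 24.5 kcal/mol; the median is 24.2 kcal/mol. The card's test on itself: each member is left out in turn and given the median of the others; the mean absolute error is 0.2 kcal/mol, and 100% of the estimates lie within two kcal/mol. This reaction's own estimate, made without it, is 24.2 kcal/mol. The calculation gives a barrier of 24.1 kcal/mol. That lies inside the span of the card's middle eight tenths. The estimate came out 0.1 kcal/mol too high, a miss about as large as the card's mean error of 0.2 kcal/mol. At the saddle point, N8-N6: between 1.93 Å and 1.94 Å in eight of ten of the card's reactions, 1.93 Å by the card's estimate, 1.94 Å in the calculation. As judged by how far its bonds have changed, the saddle point is early.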